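What can be read off the drawings before any energy is asked for? The diene `[CH2:6]=[CH:4]/[CH:7]=[CH:9]/C` bears a methyl group on C9, while its other end, C6, is a plain methylene carbon. In the partner `CN1C(=O)[CH:2]=[CH:1]C1=O` the two alkene carbons C1 and C2 each sit next to a carbonyl group of a five-membered imide ring, whose nitrogen bears a methyl group.

Which bonds must change to reach `C[C@@H:9]1[CH:7]=[CH:4][CH2:6][C@H:2]2C(=O)N(C)C(=O)[C@@H:1]12`? C6-C2 forms and C9-C1 forms. C4-C7 rises to a double bond. C6-C4 drops to a single bond, C7-C9 drops to a single bond, and C2-C1 drops to a single bond. At the saddle point the reacting atoms form a ring of six atoms, and the approach is exo.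

A sceptic now wants to know what a barrier for this step means: which kind of energy, counted from where, and at which level were the geometries found? On that point, what follows is electronic energy at B3LYP-D3(BJ)/def2-SVP in the gas phase wherever nothing else is named, with each barrier counted from the separated molecules.

How high is the saddle point at each of the three levels at hand, the two others being single points on the structures of the geometry's own level? As computed, the barrier in electronic energy above the separated molecules in the gas phase, always with the saddle point and the minima on both sides as optimised at B3LYP-D3(BJ)/def2-SVP, comes to 6.3 kcal/mol at B3LYP-D3(BJ)/def2-SVP, 17.5 kcal/mol at B3LYP/def2-SVP and 4.6 kcal/mol at PBE0-D3(BJ)/def2-SVP.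

What does the step as a whole yield? At the geometry's own level the calculation finds a reaction energy of -46.7 kcal/mol in electronic energy between the separate, relaxed molecules of the two sides at B3LYP-D3(BJ)/def2-SVP in the gas phase. The next single points show a reaction energy of -37.0 kcal/mol in electronic energy between the separate, relaxed molecules of the two sides at B3LYP/def2-SVP//B3LYP-D3(BJ)/def2-SVP in the gas phase. The remaining level has a reaction energy of -56.7 kcal/mol in electronic energy between the separate, relaxed molecules of the two sides at PBE0-D3(BJ)/def2-SVP//B3LYP-D3(BJ)/def2-SVP in the gas phase.

By how much does each barrier differ from that of the geometry's own level, and in which direction? For the one, going from B3LYP-D3(BJ)/def2-SVP to B3LYP/def2-SVP//B3LYP-D3(BJ)/def2-SVP, in electronic energy in the gas phase, raises the barrier, counted from the separated molecules, by 11.2 kcal/mol. For the other, going from B3LYP-D3(BJ)/def2-SVP to PBE0-D3(BJ)/def2-SVP//B3LYP-D3(BJ)/def2-SVP, in electronic energy in the gas phase, lowers the barrier, counted from the separated molecules, by 1.7 kcal/mol.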